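`c1ccc([N-:8][N+:9]#[CH:1])cc1.O=C(C(F)(F)F)[CH:3]=[CH2:2]`

Look at the ring of five atoms in which the bonds change: C1, N9, N8, C2 and C3. Read the reaction with care: `c1ccc([N-:8][N+:9]#[CH:1])cc1.O=C(C(F)(F)F)[CH:3]=[CH2:2]>>O=C(C(F)(F)F)[C@@H:3]1[CH:1]=[N:9][N:8](c2ccccc2)[CH2:2]1`. The step drawn here, read from left to right, is a 1,3-dipolar cycloaddition of a nitrile imine to an alkene.

What do you see on the left? One partner is a chain of three atoms, C1, N9 and N8. C1 carries a hydrogen and a triple bond to N9, N9 has the formal positive charge, N8 has the formal negative charge, and N8 holds the phenyl ring. The other partner has a double bond between C3 and C2. C2 is a methylene end, and C3 holds a carbonyl group that bears the trifluoromethyl group.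

What do you see on the right? Walk round the new ring: C3 is joined to C1, C1 to N9, N9 to N8, N8 to C2, and C2 back to C3. Both nitrogens are free of formal charge on this side. So two bonds form, C1-C3 and N8-C2. C3-C2 drops to a single bond. C1-N9 is drawn triple on the left and double on the right. The carbonyl group stays on C3, the phenyl ring stays on N8, and the hydrogen stays on C1.

You need two conventions to walk the path. The bond orders are of Wiberg's kind, in the IAO basis. What follows is electronic energy at B3LYP-D3(BJ)/def2-SVP in the gas phase, with each barrier counted from the complex of the two partners, wherever nothing else is named. The path runs in one stage.

Now take the atoms of the two forming bonds, C1 with C3 and N8 with C2, as the calculation has them: at 3% of the stretch of the path in which the bonds change, the electronic energy at B3LYP-D3(BJ)/def2-SVP in the gas phase is 2.0 kcal/mol above the complex of the two partners, with C1-C3 at 2.73 Å (bond order 0.06), N8-C2 at 2.52 Å (0.10).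

Where does the transition state lie? 32% of the stretch of the path in which the bonds change lies before the transition state. How far have the two forming bonds come there? Early or late is judged here by the bond orders: on average the two forming bonds have come 23% of their way at the transition state (early under 40%, late over 60%), which makes it early; the place on the way, in per cent of the stretch, is a second measure. And how high is the transition state? The calculation finds a barrier that comes to 4.8 kcal/mol in electronic energy above the complex of the two partners at B3LYP-D3(BJ)/def2-SVP in the gas phase. Right beside it stands a barrier that comes to 6.6 kcal/mol in electronic energy above the complex of the two partners at ωB97M-V/def2-TZVP//B3LYP-D3(BJ)/def2-SVP in the gas phase. In the computed transition state the carbonyl group on C3 is s-trans: its oxygen stands on the side of its bond to C3 away from the double bond C3-C2.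

Now read those same four atoms again, C1 with C3 and N8 with C2: at 52% of the stretch of the path in which the bonds change, the electronic energy at B3LYP-D3(BJ)/def2-SVP in the gas phase is 0.8 kcal/mol above the complex of the two partners, with C1-C3 at 2.13 Å (bond order 0.45), N8-C2 at 2.10 Å (0.47). The point at 52% of that stretch is not the path's end: its energy stands 53.7 kcal/mol above the minimum at the product end of the path. The step has a reaction energy of -52.9 kcal/mol in electronic energy between the minima at the two ends of the path at B3LYP-D3(BJ)/def2-SVP in the gas phase.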